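Look first at the groups, class, in the reaction as drawn: `C/[CH:7]=[N+:6](/C)[O-:3].C/[CH:5]=[CH:1]/CO>>C[C@@H:7]1[N:6](C)[O:3][C@@H:5](C)[C@@H:1]1CO`. C7 carries a methyl group and is double-bonded to N6. N6 carries a second methyl group and the oxygen O3, which bears the formal negative charge. On the other partner, C5 carries a methyl group and C1 carries a hydroxymethyl group.

The step drawn here, read from left to right, is a 1,3-dipolar cycloaddition of a nitrone to an alkene.

What has to happen? C7-C1 forms, O3-C5 forms, and a five-membered ring closes through N6. C7-N6 drops to a single bond, and so does C1-C5.

What would you expect from the drawing alone? The forecaster reasoned that plain alkyl groups would neither conjugate nor strongly polarize, so the alkene should be ordinary and the frontier-orbital gap fairly large. It also expected substituents on both alkene carbons to raise the barrier somewhat. On the energy of the whole step, the forecaster reasoned that the two new bonds should outweigh the two lost pi bonds. The substituted ring should temper that gain.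

So how high is the barrier? One convention first: energies are given in electronic energy at ωB97M-V/def2-TZVP//B3LYP-D3(BJ)/def2-SVP in the gas phase and a barrier is counted from the separated molecules, unless something else is named. The calculation arrives at a barrier of 17.9 kcal/mol above the separated molecules, in electronic energy at ωB97M-V/def2-TZVP//B3LYP-D3(BJ)/def2-SVP in the gas phase. On the height of this climb, the blind forecast of 17.5 kcal/mol for the barrier in electronic energy above the separated molecules at ωB97M-V/def2-TZVP//B3LYP-D3(BJ)/def2-SVP in the gas phase turned out 0.4 kcal/mol too low, which counts as a hit.

But is that the only number you can quote for the same saddle point? Zero-point energy is the vibrational energy that a molecule keeps even in its lowest vibrational state. With that term included, you have a barrier of 19.7 kcal/mol above the separated molecules, in electronic energy with zero-point energy at ωB97M-V/def2-TZVP//B3LYP-D3(BJ)/def2-SVP in the gas phase. At B3LYP-D3(BJ)/def2-SVP in the gas phase, electronic energy with zero-point energy in place of electronic energy raises the barrier, counted from the separated molecules, by 1.8 kcal/mol. Enthalpy comes next, with a barrier of 18.9 kcal/mol above the separated molecules, in enthalpy at ωB97M-V/def2-TZVP//B3LYP-D3(BJ)/def2-SVP in the gas phase.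

And free energy? Here you meet a barrier of 33.3 kcal/mol above the separated molecules, in free energy (harmonic, 1 atm) at ωB97M-V/def2-TZVP//B3LYP-D3(BJ)/def2-SVP in the gas phase. At B3LYP-D3(BJ)/def2-SVP in the gas phase, free energy (harmonic, 1 atm) in place of electronic energy raises the barrier, counted from the separated molecules, by 15.4 kcal/mol. Change the standard state and the figure becomes a barrier of 31.4 kcal/mol above the separated molecules, in free energy (harmonic, 1 M) at ωB97M-V/def2-TZVP//B3LYP-D3(BJ)/def2-SVP in the gas phase. Treat the low modes after Grimme and you reach a barrier of 33.5 kcal/mol above the separated molecules, in free energy (low modes after Grimme, 1 atm) at ωB97M-V/def2-TZVP//B3LYP-D3(BJ)/def2-SVP in the gas phase. Make both changes and you arrive at a barrier of 31.6 kcal/mol above the separated molecules, in free energy (low modes after Grimme, 1 M) at ωB97M-V/def2-TZVP//B3LYP-D3(BJ)/def2-SVP in the gas phase.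

Now move the zero. The two partners also form a complex, and that minimum at the reactant end of the path is a starting point of its own. This start yields a barrier of 23.7 kcal/mol above the complex of the two partners, in electronic energy at ωB97M-V/def2-TZVP//B3LYP-D3(BJ)/def2-SVP in the gas phase. With the low modes treated after Grimme, the same start yields a barrier of 27.0 kcal/mol above the complex of the two partners, in free energy (low modes after Grimme, 1 atm) at ωB97M-V/def2-TZVP//B3LYP-D3(BJ)/def2-SVP in the gas phase. How far apart do the two zeros lie? Counted from the complex of the two partners the barrier in electronic energy at B3LYP-D3(BJ)/def2-SVP in the gas phase is 7.0 kcal/mol higher than counted from the separated molecules. Keep basis-set superposition in mind: with a double-zeta basis, partners that sit close use each other's basis functions, so the complex and the saddle point both come out a few kcal/mol too low relative to the separated molecules.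

Where does the step lead? The path has a -20.1 kcal/mol reaction energy between the minima at the two ends of the path, in electronic energy at B3LYP-D3(BJ)/def2-SVP in the gas phase. The refined energies give a -24.7 kcal/mol reaction energy between the minima at the two ends of the path, in electronic energy at ωB97M-V/def2-TZVP//B3LYP-D3(BJ)/def2-SVP in the gas phase. The separated molecules give a -36.4 kcal/mol reaction energy between the separate, relaxed molecules of the two sides, in electronic energy at ωB97M-V/def2-TZVP//B3LYP-D3(BJ)/def2-SVP in the gas phase. The blind forecast of -29.0 kcal/mol for the reaction energy in electronic energy between the separate, relaxed molecules of the two sides at ωB97M-V/def2-TZVP//B3LYP-D3(BJ)/def2-SVP in the gas phase turned out 7.4 kcal/mol too high.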